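`CC(C)[N:4]=[N+:7]=[N-:9].CN(C)[CH:6]=[CH2:1]`

Student: How does the azide join the alkene here, and what does the path look like on the way to the ring?

Tutor: Good, we can walk through that from the structures, one atom at a time. Let us begin with the ring of atoms in which the bonds change. It has five members: N4, N7 and N9 of the azide, then C6 and C1 of the alkene. The whole reaction as drawn is `CC(C)[N:4]=[N+:7]=[N-:9].CN(C)[CH:6]=[CH2:1]>>CC(C)[N:4]1[N:7]=[N:9][C@H:6](N(C)C)[CH2:1]1`. As drawn, from left to right, this step is a 1,3-dipolar cycloaddition of an azide to an alkene.

Now read the structures slowly. In the azide, `CC(C)[N:4]=[N+:7]=[N-:9]`, N4 carries the isopropyl group, N7 stands in the middle with a formal positive charge, and N9 is the terminal nitrogen with a formal negative charge. In the alkene, `CN(C)[CH:6]=[CH2:1]`, C6 carries the dimethylamino group and C1 is the methylene end. Compare these with the product, `CC(C)[N:4]1[N:7]=[N:9][C@H:6](N(C)C)[CH2:1]1`. There N4 is bonded to C1 and N9 is bonded to C6, so a ring closes: it runs N4, N7, N9, C6, C1 and back to N4. Two bonds form, N4-C1 and N9-C6. N4-N7 drops to a single bond, and C1-C6 drops to a single bond too. N7 keeps its place between N4 and N9. C6 now carries a hydrogen, the dimethylamino group, N9 and C1, and the isopropyl group stays on N4.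

We need two conventions for the path. Energies are given in electronic energy at B3LYP-D3(BJ)/def2-SVP in the gas phase and a barrier is counted from the complex of the two partners, unless something else is named. Likewise, the charges are IAO charges and the bond orders are of Wiberg's kind, in the IAO basis.

Now watch N4-C1 and N9-C6 along the path. Once 24% of the stretch of the path in which the bonds change lies behind, the electronic energy at B3LYP-D3(BJ)/def2-SVP in the gas phase has come to 21.5 kcal/mol above the complex of the two partners; N4-C1 measures 2.25 Å (bond order 0.18), N9-C6 measures 2.47 Å (0.15).

Where does the transition state lie? The transition state lies at 42% of the stretch of the path in which the bonds change. Judged by how far the bond changes have come at the transition state, 37% on average (under 40% early, over 60% late), the transition state is early; the per cent of the stretch says where it lies on the way, which is another measure.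

How high does it stand? The climb comes out as a 24.6 kcal/mol barrier in electronic energy above the complex of the two partners at B3LYP-D3(BJ)/def2-SVP in the gas phase. Beside it stands a 29.0 kcal/mol barrier in electronic energy above the complex of the two partners at ωB97M-V/def2-TZVP//B3LYP-D3(BJ)/def2-SVP in the gas phase.

The path has a single stage. Look again at N4-C1 and N9-C6. Once 96% of the stretch of the path in which the bonds change lies behind, the electronic energy at B3LYP-D3(BJ)/def2-SVP in the gas phase has come to 6.8 kcal/mol below the complex of the two partners; N4-C1 measures 1.51 Å (bond order 0.95), N9-C6 measures 1.68 Å (0.83).

The path goes on beyond the point at 96% of that stretch: the energy there is still 9.0 kcal/mol above the minimum at the product end of the path. For the whole step the calculation finds a -15.8 kcal/mol reaction energy in electronic energy between the minima at the two ends of the path at B3LYP-D3(BJ)/def2-SVP in the gas phase.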